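`CS(=O)(=O)[C:4]([CH:2]=[CH2:6])=[CH2:7].C[N:1]=[O:5]>>CS(=O)(=O)[C:4]1=[CH:2][CH2:6][N:1](C)[O:5][CH2:7]1`

`C[C:4]([CH:2]=[CH2:6])=[CH2:7].C[N:1]=[O:5]>>C[C:4]1=[CH:2][CH2:6][N:1](C)[O:5][CH2:7]1`

The pair shown is made of two reactions of a single class: from left to right as drawn, a hetero-Diels-Alder reaction of a diene with a heterodienophile each time.

The methylsulfonyl member and the methyl member share one left-hand partner, a heterodienophile with a methyl group on N1 and a double bond between N1 and O5. The other left-hand molecule in each member is a diene, with double bonds C6-C2 and C4-C7 linked through the single bond C2-C4. The right-hand side of each member holds one molecule, a six-membered ring of the atoms C4, C2, C6, N1, O5 and C7. Two bonds form, C6-N1 and C7-O5, and no bond breaks. C6-C2, C4-C7 and N1-O5 each drop to a single bond, and C2-C4 rises to a double bond. The one group that is changed stands on C4: the methylsulfonyl member carries a methylsulfonyl group there, bound through its sulfur atom, and the methyl member carries a methyl group. On both sides of each reaction this group sits directly on an atom whose bonds change. C4 is an end of both C2-C4 and C4-C7. C7, which gains the bond to O5, is bonded to C4. C6, which gains the bond to N1, is separated from C4 by C2.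

The structures of reactants and products were optimised once, in the gas phase, and both media use them; only the medium changes; the reaction energies stay electronic and at B3LYP-D3(BJ)/def2-SVP; which member has the lower, that is the more negative, reaction energy is said only for differences above 1.0 kcal/mol; both reaction energies are defined alike: the difference between the separate, relaxed molecules of the two sides, with the left-hand side subtracted.

In the gas phase, -35.5 kcal/mol is computed as the reaction energy of the methylsulfonyl member, -37.2 kcal/mol as that of the methyl member: a difference of 1.7 kcal/mol, and the methyl member lies lower.

In a conductor-like polarizable continuum model of acetonitrile the reaction energy of the methylsulfonyl member is -35.4 kcal/mol and that of the methyl member -35.8 kcal/mol; the two differ by 0.4 kcal/mol: too close to call.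

The difference, the methyl member's reaction energy less the methylsulfonyl member's, is what a formal exchange would cost or give: the methyl member's reaction forwards together with the methylsulfonyl member's backwards.

As the medium changes, the methylsulfonyl member's reaction energy shifts by +0.1 kcal/mol, the methyl member's by +1.4 kcal/mol: the difference goes from -1.7 kcal/mol to -0.4 kcal/mol, a change of 1.3 kcal/mol.

From 470 reactions of this class 479 pairs were formed and counted: one reaction energy shifts by 2.1 kcal/mol and a pair's difference by 0.6 kcal/mol (median sizes); in eight pairs out of ten the difference changes by 1.3 kcal/mol at most; 337 pairs can be ranked in the gas phase, and in the conductor-like model of acetonitrile the ranking is unchanged in 318, reversed in 1 and lost, as too close, in 18; this pair is part of that count.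

For one more pair from the class, the difference in the conductor-like model of acetonitrile can be put equal to the one in the gas phase, a rule that is off by 1.3 kcal/mol or less eight times out of ten; of the 337 ranked pairs the ranking survives in 318; for a single reaction energy the median shift is 2.1 kcal/mol, two times the difference's 0.6 kcal/mol or more; the accuracy of the continuum model is not what these counts test.

Held against that rule, this pair's difference changes by 1.3 kcal/mol, within the rule's 1.3 kcal/mol; the methyl member lies lower in the gas phase, while in the conductor-like model of acetonitrile no lower member can be named.

How often such an estimate holds was counted on some computed cases of the class; for further cases it may hold less often.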